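On seeing `C[Si](C)(C)C[N:6]=[N+:9]=[N-:2].FC[C:3]#[CH:7]>>C[Si](C)(C)C[n:6]1[n:9][n:2][cH:7][c:3]1CF`, the forecaster judged that neither molecule would be strongly activated. The step drawn here, read from left to right, is a 1,3-dipolar cycloaddition of an azide to an alkyne. Partner A is `C[Si](C)(C)C[N:6]=[N+:9]=[N-:2]`, which bears N2, N6 and N9, and partner B is `[CH:7]#[C:3]CF`, which bears C3 and C7. In partner A the nitrogen chain runs N6, N9, N2, and N6 carries the trimethylsilylmethyl group. In partner B the triple bond joins C3 and C7; C3 carries the fluoromethyl group and C7 carries a hydrogen. Two bonds must form, N6-C3 and N2-C7. The drawn product is a ring of five atoms.

The forecaster reasoned that the fluoromethyl group would withdraw only weakly. It assumed that partner A would behave as an ordinary alkyl azide. The frontier-orbital gap was therefore expected to be large in both directions. The forecaster concluded that the barrier should be that of an uncatalysed thermal addition of an azide to an alkyne. It also argued that this orientation would bring the two substituents toward each other at some extra cost. The forecaster thought that N2 on the terminal carbon would be a less favoured electronic match. Both effects were expected to place this path slightly above the alternative. For the geometry, the forecaster expected two bonds of unequal length. The forecaster reasoned that N2-C7 would be the shorter because it would join the more reactive and less encumbered pair of atoms. It expected N6-C3 to be the longer because it would join two substituted atoms. The forecaster inferred from its barrier and from a strongly exothermic ring closure that the transition state would be central.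

Energies enter here, and unless something else is named, an energy here is an electronic energy at ωB97M-V/def2-TZVP on geometries from B3LYP-D3(BJ)/def2-SVP in the gas phase and a barrier is counted from the complex of the two partners. From the complex to the ring, along the path the bonds change in one stage. The ring is reached with a reaction energy that comes to -71.8 kcal/mol between the minima at the two ends of the path, in electronic energy at ωB97M-V/def2-TZVP//B3LYP-D3(BJ)/def2-SVP in the gas phase. The cost of the saddle point can be divided between the partners and their contact. The electronic distortion energy of partner A at B3LYP-D3(BJ)/def2-SVP in the gas phase, 18.9 kcal/mol, is larger than that of partner B, 7.4 kcal/mol. Once distorted, the partners meet with an electronic interaction energy of -15.1 kcal/mol between the two distorted partners at the transition state at B3LYP-D3(BJ)/def2-SVP in the gas phase. The 18.9 kcal/mol of electronic energy to distort partner A, the 7.4 kcal/mol of electronic energy to distort partner B and the electronic interaction energy of -15.1 kcal/mol between them add up to the barrier of 11.2 kcal/mol in electronic energy above the separated molecules at B3LYP-D3(BJ)/def2-SVP in the gas phase. The step itself carries a barrier that comes to 21.9 kcal/mol above the complex of the two partners, in electronic energy at ωB97M-V/def2-TZVP//B3LYP-D3(BJ)/def2-SVP in the gas phase. The blind forecast of 28.0 kcal/mol for the barrier in electronic energy above the complex of the two partners at ωB97M-V/def2-TZVP//B3LYP-D3(BJ)/def2-SVP in the gas phase was 6.1 kcal/mol too high.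

The geometry of the saddle point comes next, starting with the bond between the two substituted atoms. The optimised structure has N6-C3 at 2.22 Å at the transition state, and then N6-C3 at 1.36 Å at the product end of the path. The blind forecast of 2.30 Å for N6-C3 at the transition state was 0.08 Å too long, which counts as a hit. At the terminal pair of atoms, the structure has N2-C7 at 2.11 Å, and then N2-C7 at 1.36 Å at the product end of the path. The blind forecast of 2.15 Å for N2-C7 at the transition state was 0.04 Å too long, which counts as a hit.

How far have the bonds come at the saddle point? By bond order is meant the Wiberg bond order in the IAO basis, by charge the IAO charge, at B3LYP-D3(BJ)/def2-SVP. One nitrogen end carries -0.29 e on N6 at the reactant end of the path, then -0.20 e on N6 at the transition state. The other end carries -0.20 e on N2 at the reactant end of the path, then -0.17 e on N2 at the transition state. The new contacts show a bond order of 0.26 for N6-C3 and a bond order of 0.33 for N2-C7. The bonds inherited from the partners show a bond order of 1.48 for N6-N9, a bond order of 2.07 for N9-N2 and a bond order of 2.52 for C3-C7. N6-C3 has covered 20% of the way to its product bond order. In the same structure, N2-C7 has covered 24% of the way to its product bond order. On average the two forming bonds stand at 22% of their change in bond order. The blind forecast that the transition state would be central does not hold: the transition state is early.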